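Which groups sit on the reacting atoms of this azide and this alkene, and which bonds change between them?

Start from the step as drawn: `N#CC[N:6]=[N+:7]=[N-:2].C/[CH:8]=[CH:5]/CO>>C[C@@H:8]1[N:6](CC#N)[N:7]=[N:2][C@H:5]1CO`.

The step drawn here, read from left to right, is a 1,3-dipolar cycloaddition of an azide to an alkene.

In the azide, N6 carries a methylene group, and that methylene carries a cyano group. N7 is the central nitrogen of the azide, with a formal positive charge, and N2 is its terminal nitrogen, with a formal negative charge. The alkene is a four-carbon chain with a trans double bond between C8 and C5. C8 bears a methyl group and one hydrogen; C5 bears a hydroxymethyl group and one hydrogen. Two bonds form: N6-C8 joins the nitrogen bearing the cyanomethyl group to the carbon bearing the methyl group, and N2-C5 joins the terminal nitrogen to the carbon bearing the hydroxymethyl group. C8-C5 drops to a single bond, and N6-N7 drops to a single bond. The product is a five-membered ring that runs N6, N7, N2, C5, C8, with a double bond between N7 and N2, no formal charges, and stereocentres at C8 and C5.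

All barriers rest on electronic energies from B3LYP-D3(BJ)/def2-SVP; each barrier stands above the separated molecules; every structure stays as optimised in the gas phase; a solvent model changes the energy alone.

This step's barrier is 12.8 kcal/mol in a conductor-like polarizable continuum model of acetonitrile and 11.4 kcal/mol in the SMD (solvation model based on density) continuum model of acetonitrile; that makes a shift of -1.4 kcal/mol.

With 647 steps of this class counted, eight of ten shifts lie from -1.7 kcal/mol to -1.0 kcal/mol, around a median of -1.4 kcal/mol; this step, itself counted, lies within that span.

As for a further step of this class, its barrier in the conductor-like model of acetonitrile less 1.4 kcal/mol stands for the one in the SMD model of acetonitrile, the margin being 0.4 kcal/mol, the farthest that the span runs from its median; the margin is as wide as the shift scatters in the class and says nothing of a model's accuracy.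

Put to this step, the rule gives 12.8 kcal/mol less 1.4 kcal/mol, or 11.4 kcal/mol: to the tenth the barrier computed in the SMD model of acetonitrile; had nothing been taken off, 1.4 kcal/mol would lie between the two. On the same geometries the more reliable ωB97M-V/def2-TZVP puts this step's gas-phase barrier 7.3 kcal/mol higher than B3LYP-D3(BJ)/def2-SVP does.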